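`C1CO[B:2]([CH2:8][C:1](C2CCC2)=[O:7])OC1`

What happens to this boron-bearing ketone when it reacts, and how high is the barrier?

Let us begin with the drawing. B2 carries two ring oxygens and the methylene carbon C8. C8 is joined to the carbonyl carbon C1, and C1 bears O7 and a cyclobutyl group. Written out, the step is `C1CO[B:2]([CH2:8][C:1](C2CCC2)=[O:7])OC1>>C1CO[B:2]([O:7][C:1](C2CCC2)=[CH2:8])OC1`.

The step drawn here, read from left to right, is a 1,3-shift of boron from carbon to oxygen in an alpha-boryl ketone.

Compare the two sides of the drawing: B2-O7 forms and B2-C8 breaks. C8-C1 rises to a double bond, and C1-O7 drops to a single bond.

From these structures one would expect O7 to donate a lone pair into the empty orbital on B2. The forecaster reasoned that boron is the electrophile and O7 the nucleophile, so B2-O7 should change before B2-C8. The forecaster reasoned that a step releasing energy should place its transition state toward the reactant side, but that the cyclic arrangement should keep both partial bonds significant. The forecaster concluded that the transition state would be central. A single saddle with no intermediate should come next, with the boron shift and the movement of the pi bond in one stage. The forecaster thought that the ring oxygens on B2 would dampen its Lewis acidity and raise the cost of bringing O7 in. It expected the empty orbital to soften the cyclic arrangement, and it guessed a barrier from that balance.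

Now we can walk along the path from the reactant end. Bond orders are Wiberg bond orders in the IAO basis. What follows is electronic energy at B3LYP-D3(BJ)/def2-SVP in the gas phase, with each barrier counted from the minimum at the reactant end of the path, wherever nothing else is named.

With B2 between O7 and C8 in view, at 25% of the stretch of the path in which the bonds change, the electronic energy at B3LYP-D3(BJ)/def2-SVP in the gas phase is 19.4 kcal/mol above the minimum at the reactant end of the path, with B2-O7 at 1.84 Å (bond order 0.35), B2-C8 at 1.65 Å (0.82).

Where does the transition state lie on that stretch? 44% of the stretch of the path in which the bonds change lies before the transition state. The blind forecast that the transition state would be central holds: at the transition state the two forming and breaking bonds stand, on average, at 53% of their change in bond order; under 40% counts as early and over 60% as late, so it is central; the per cent of the stretch measures something else, the place on the way.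

Do B2-O7 and B2-C8 change together or one after the other? The blind forecast that B2-O7 would change before B2-C8 along the path has the numbers leaning for it: early in the stretch they put B2-O7 ahead, though not by enough on every measure for a firm call.

For the shape of the path, the forecast that the path would run in one stage holds: the path runs in one stage.

How high is the climb, then? The calculation gives a barrier of 25.0 kcal/mol above the minimum at the reactant end of the path, in electronic energy at ωB97M-V/def2-TZVP//B3LYP-D3(BJ)/def2-SVP in the gas phase. On the path itself the calculation finds a barrier of 26.6 kcal/mol above the minimum at the reactant end of the path, in electronic energy at B3LYP-D3(BJ)/def2-SVP in the gas phase. The blind forecast of 22.0 kcal/mol for the barrier in electronic energy above the minimum at the reactant end of the path at B3LYP-D3(BJ)/def2-SVP in the gas phase came out 4.6 kcal/mol too low.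

Now look again at B2 and its two neighbours: at 100% of the stretch of the path in which the bonds change, the electronic energy at B3LYP-D3(BJ)/def2-SVP in the gas phase is 2.1 kcal/mol below the minimum at the reactant end of the path, with B2-O7 at 1.38 Å (bond order 0.99), B2-C8 at 2.69 Å (0.02).

At 100% of that stretch the path is not yet at its end: the energy there lies 9.2 kcal/mol above the minimum at the product end of the path.

The full step has a reaction energy that comes to -11.3 kcal/mol between the minima at the two ends of the path, in electronic energy at B3LYP-D3(BJ)/def2-SVP in the gas phase.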